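`C[C:4]#[N+:9][CH2-:2].C[C:6](C=O)=[CH2:5]>>C[C:4]1=[N:9][CH2:2][CH2:5][C@:6]1(C)C=O`

`C[C:4]#[N+:9][CH2-:2].CCO[C:6](C)=[CH2:5]>>CCO[C@@:6]1(C)[C:4](C)=[N:9][CH2:2][CH2:5]1`

Taken from left to right as drawn, each of the two reactions is a 1,3-dipolar cycloaddition of a nitrile ylide to an alkene.

The single change between the two structures is the group on C6: a formyl group in the formyl member, an ethoxy group in the ethoxy member. On the left-hand side of each reaction stand two molecules: the nitrile ylide, with C2 bonded to N9 and N9 bonded to C4 by a triple bond, and an alkene whose methylene end C5 is double-bonded to C6, which also carries a methyl group. The right-hand side is one molecule, a five-membered ring of four carbons and one nitrogen. It has two bonds that the left-hand side lacks: C4-C6 and C2-C5 form. No pair of atoms bonded on the left-hand side stands unbonded on the right-hand side. C6-C5 drops to a single bond. The carbon-nitrogen triple bond of the ylide is drawn as a double bond in the ring, and the formal charges on N9 and C2 are gone. On both sides the changed group is bonded directly to an atom whose bonds change: through its carbon in the formyl member, through its oxygen in the ethoxy member. On the left-hand side C6 is an alkene carbon; on the right-hand side it is a ring carbon with four single bonds, two of them to C4 and C5.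

Lower means more negative or less positive, and a lower member is named only where the two differ by more than 1.0 kcal/mol; either member's reaction energy is a difference between the separate, relaxed molecules of the two sides: right-hand side less left-hand side; the same structures, optimised at B3LYP-D3(BJ)/def2-SVP, are used for both kinds of energy, and the harmonic frequencies come from that level; what is compared throughout is the reaction energy at B3LYP-D3(BJ)/def2-SVP in the gas phase; each free energy is that of ideal gases at 1 atm and 298.15 K; a product that is one molecule has less free motion than the two reactants had, and only the free energy counts that loss of entropy. In electronic energy the reaction energy of the formyl member is -66.6 kcal/mol and that of the ethoxy member -65.2 kcal/mol; the two differ by 1.4 kcal/mol, with the formyl member the lower. For the reaction energy in free energy the calculation returns -47.5 kcal/mol for the formyl member and -45.8 kcal/mol for the ethoxy member, so that the formyl member lies 1.7 kcal/mol lower. Subtracting the formyl member's reaction energy from the ethoxy member's gives the energy of a formal exchange: the ethoxy member's reaction forwards, the formyl member's backwards. On going from electronic energy to free energy the reaction energy of the formyl member shifts by +19.1 kcal/mol, the one of the ethoxy member by +19.4 kcal/mol; that takes the difference from +1.4 kcal/mol to +1.7 kcal/mol: a change of 0.3 kcal/mol. The count for this class covers 328 pairs built from 315 reactions: the median sizes are 19.5 kcal/mol for the shift of a reaction energy and 0.5 kcal/mol for the change of a difference; in eight pairs out of ten the change stays at 0.9 kcal/mol or less; a lower member can be named in electronic energy in 225 pairs: in free energy the same member is lower in 198, the other in none, and the call is too close in 27; this pair is one of the pairs counted for the class. For a pair of the class that was not counted, estimate the difference in free energy by the one in electronic energy; eight times out of ten the two lie within 0.9 kcal/mol; the ranking is kept in 198 of 225 ranked pairs; a difference changes by 0.5 kcal/mol in the median, a reaction energy on its own shifts by 19.5 kcal/mol: at least twice as much; the accuracy of the harmonic treatment is not what these counts test. This pair's own difference changes by 0.3 kcal/mol between the two settings, within the rule's 0.9 kcal/mol; in electronic energy as in free energy, the lower reaction energy belongs to the formyl member.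

How often such an estimate holds was counted on some computed cases of the class; for further cases it may hold less often.

B3LYP-D3(BJ)/def2-SVP puts the electronic reaction energies too high: on the same geometries ωB97M-V/def2-TZVP gives -73.8 kcal/mol for the formyl member and -72.4 kcal/mol for the ethoxy member.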